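I begin with the bonds in `Cc1c(cccc1-c1cc2c[n:6]cnc2nc1N)C.c1(F)ccc(cc1)[CH2:2][Br:3]>>Nc1nc2nc[n+:6](cc2cc1-c1cccc(c1C)C)[CH2:2]c1ccc(cc1)F.[Br-:3]`: N6-C2 forms and C2-Br3 breaks. The step is an SN2 attack on an alkyl halide by a pyridine-type nitrogen. I read the structures. The substrate has two fused six-membered rings holding three ring nitrogens, and it carries an amino group and a dimethylphenyl group. N6 is one of those ring nitrogens, bonded to two ring carbons. In the reactant, C2 is a methylene carbon bonded to the fluorophenyl ring and to Br3. In the product, C2 is bonded to N6, N6 bears a formal positive charge, and Br3 is a bromide ion. The atom count is settled. Three questions are open. How high is the saddle point between these two sides? What happens to that number when I change the kind of energy? From which zero do I count it? I take them one at a time.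

Gas-phase electronic energy is meant, measured from the separated molecules, except where stated. The neural network potential OrbMol v2 provided structures and energies. For this saddle point the calculation yields a 24.1 kcal/mol barrier above the separated molecules, in electronic energy. The barrier is that of one starting conformer.

Now the kind of energy. I go from bare electronic energy to free energy. Treating low modes after Grimme means that each vibration's entropy lies between that of a harmonic oscillator and that of a free rotor, the softer the vibration the closer to the rotor, while zero-point energy and enthalpy stay harmonic. The same saddle point then carries a 38.1 kcal/mol barrier above the separate molecules, in free energy (Grimme's treatment of low modes, 298 K, 1 atm). The barrier from the separated molecules goes up by 14.0 kcal/mol when free energy replaces electronic energy.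

Now the zero. I have two partners, and I can count from the molecules apart or from the pair they form. I return to electronic energy and take the other zero. There the calculation gives a 29.9 kcal/mol barrier above the complex of both partners, in electronic energy. Counting from the complex of the two partners instead of the separate molecules puts 5.8 kcal/mol on the electronic barrier. I take free energy at that zero as well, and the saddle point stands at a 30.8 kcal/mol barrier above the complex of the two partners, in free energy. The potential was fitted to ωB97M-V in def2-TZVPD.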